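`C[CH:5](C)[S:4][S@@:1](c1ccccc1Cl)=[O:2]`

The bonds to be made and broken are H5-O2, H5-C5 and S4-S1, in the reaction `C[CH:5](C)[S:4][S@@:1](c1ccccc1Cl)=[O:2]>>C[C:5](C)=[S:4].Clc1ccccc1[S:1][OH:2]`. As drawn, from left to right, this step is a syn elimination of a thiosulfinate over five centres, giving a thiocarbonyl compound and a sulfenic acid. The reactant is one molecule built around a sulfur-sulfur link. S1 carries a double bond to O2, a benzene ring and S4, and it is a stereocentre as drawn. That benzene ring bears a chlorine atom on the carbon next to the one bonded to S1. S4 has two neighbours, S1 and C5. C5 is a secondary carbon: it bears two methyl groups, S4 and the hydrogen H5. The reacting atoms H5, C5, S4, S1 and O2 form a ring of five atoms at the saddle point. H5-C5 breaks, H5-O2 forms and S4-S1 breaks, which divides the molecule into two products. In the thiocarbonyl compound, C5-S4 rises to a double bond. In the sulfenic acid, S1-O2 drops to a single bond, and O2 now bears the former H5.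
The class here is one where one molecule passes through the saddle point; the barriers stand above the reactant at its lowest located minimum, and B3LYP-D3(BJ)/def2-SVP, gas phase, supplied energies, geometries and harmonic frequencies. The zero-point energy is the vibrational energy left at absolute zero; the saddle point's share less the starting point's is added to the electronic barrier. The correction of -3.8 kcal/mol carries this step's electronic barrier, 16.4 kcal/mol, to the barrier with zero-point energy, 12.6 kcal/mol. 96 steps counted for the class: a median correction of -3.5 kcal/mol, four in five between -3.9 kcal/mol and -3.3 kcal/mol; this step's correction lies inside that range. Take 3.5 kcal/mol off a further step's electronic barrier to estimate its barrier with zero-point energy; of the class's counted steps at least four in five lay within the margin, 0.4 kcal/mol. The rule's answer for this step is 12.9 kcal/mol, the calculated barrier 12.6 kcal/mol; they part by 0.3 kcal/mol: inside the margin. The def2-SVP basis is too small for the bonds of oxidised sulfur. B3LYP-D3(BJ)/def2-SVP puts this step's electronic barrier too low: on the same geometries ωB97M-V/def2-TZVP gives 28.3 kcal/mol.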